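`O=[N+]([O-])c1ccc(/[C:4]([CH:5]=[CH2:10])=[CH:8]/[CH:9]=[CH:3]\[CH3:7])cc1>>O=[N+]([O-])c1ccc([C:4](=[CH:5]/[CH3:10])/[CH:8]=[CH:9]\[CH:3]=[CH2:7])cc1`

`CCOC(=O)/[C:4]([CH:5]=[CH2:10])=[CH:8]/[CH:9]=[CH:3]\[CH3:7]>>CCOC(=O)[C:4](=[CH:5]/[CH3:10])/[CH:8]=[CH:9]\[CH:3]=[CH2:7]`

The two reactions drawn here belong to one class: read from left to right, each is a [1,7]-sigmatropic hydrogen shift.

The single change between the two structures is the group on C4: the 4-nitrophenyl member carries a benzene ring there, joined through one ring carbon and bearing a nitro group at the para position, and the ethoxycarbonyl member carries an ethyl ester, joined through its carbonyl carbon. The rest of the two drawings is identical. Each reactant is an open chain of seven carbons, running C10, C5, C4, C8, C9, C3, C7, with three conjugated carbon-carbon double bonds. The chain ends in a methylene group at C10 and a methyl group at C7. In both reactions one bond forms and one breaks: H7-C7 breaks and H7-C10 forms, which carries H7 from one end of the chain to the other. The double bonds shift along the chain in the same step: C7-C3, C9-C8 and C4-C5 rise to double bonds, while C3-C9, C8-C4 and C5-C10 drop to single bonds. The varied group sits on neither atom that exchanges the hydrogen, nor on a neighbour of either: C5 stands between C4 and C10, and C8, C9 and C3 stand between C4 and C7. Each product is an isomer of its reactant, again a conjugated triene with the group on C4, now with a methyl group at C10 and a methylene group at C7.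

Both kinds of energy rest on the geometries computed at B3LYP-D3(BJ)/def2-SVP, and the harmonic frequencies are computed there too; at 1.0 kcal/mol or less a gap counts as too close to call; the numbers compared are barriers at B3LYP-D3(BJ)/def2-SVP in the gas phase; either member's barrier starts from the reactant at its lowest located minimum; a free energy here means 298.15 K and an ideal gas at 1 atm for every molecule.

In electronic energy, the 4-nitrophenyl member has a barrier of 21.7 kcal/mol and the ethoxycarbonyl member one of 20.7 kcal/mol; with 1.0 kcal/mol between the two, the barriers are too close to call.

The barriers in free energy are 21.3 kcal/mol for the 4-nitrophenyl member and 20.2 kcal/mol for the ethoxycarbonyl member: the ethoxycarbonyl member has the lower barrier, by 1.1 kcal/mol.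

With the change of the kind of energy the 4-nitrophenyl member's barrier moves by -0.4 kcal/mol and the ethoxycarbonyl member's by -0.5 kcal/mol; the gap, the ethoxycarbonyl member's barrier less the 4-nitrophenyl member's, goes from -1.0 kcal/mol to -1.1 kcal/mol: a move of 0.1 kcal/mol.

Over 164 counted pairs, made of 66 reactions of this class, a single barrier moves by a median of 0.7 kcal/mol, the gap of a pair by a median of 0.3 kcal/mol, signs left aside; eight of ten gaps stay within 0.7 kcal/mol; the order that is called in electronic energy, in 102 pairs, stands in free energy in 79, is turned round in none and is too close to call in 23; this pair is one of those counted.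

Turning to a further pair of the class, the gap in free energy is usually found within 0.7 kcal/mol of the gap in electronic energy; a barrier by itself moves by 0.7 kcal/mol in the median, at least twice as far as a gap (0.3 kcal/mol); what is counted is what the change of the kind of energy does to a pair's gap, not the error of the harmonic treatment.

This pair's own move of the gap, 0.1 kcal/mol, lies within the 0.7 kcal/mol that covers eight cases of ten; and an order that cannot be called in electronic energy is called in free energy: the lower barrier is the ethoxycarbonyl member's.

How often such an estimate holds was counted on some computed cases of the class; for further cases it may hold less often.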